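In `C/[N+:8]([O-:1])=[CH:2]/C#N.C[N:9]=[CH2:7]>>C[N:8]1[O:1][N:9](C)[CH2:7][C@@H:2]1C#N`, two new bonds are wanted: C2-C7 forms and O1-N9 forms. C2-N8 drops to a single bond, and C7-N9 drops to a single bond. As drawn, O1 carries the negative charge, N8 the positive charge, C2 the cyano group and N9 a methyl group. At the transition state the reacting atoms form a ring of five atoms, exo in shape.

The step drawn here, read from left to right, is a 1,3-dipolar cycloaddition of a nitrone to an imine. This way round is one of two ways in which these two partners could add; calculation alone does not settle which way such partners take in an experiment.

What has to be known before anybody quotes a barrier for this one saddle point? Which kind of energy is meant, and counted from where? How far apart do the candidates lie?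

What follows is electronic energy at ωB97M-V/def2-TZVP on geometries from B3LYP-D3(BJ)/def2-SVP in the gas phase, with each barrier counted from the separated molecules, wherever nothing else is named. The saddle point carries a 22.6 kcal/mol barrier above the separated molecules, in electronic energy at ωB97M-V/def2-TZVP//B3LYP-D3(BJ)/def2-SVP in the gas phase.

What happens to that figure once the vibrations have their zero-point share? With that share included, the calculation has a 24.2 kcal/mol barrier above the separated molecules, in electronic energy with zero-point energy at ωB97M-V/def2-TZVP//B3LYP-D3(BJ)/def2-SVP in the gas phase.

And the enthalpy? Here the saddle point stands at a 23.3 kcal/mol barrier above the separated molecules, in enthalpy at ωB97M-V/def2-TZVP//B3LYP-D3(BJ)/def2-SVP in the gas phase. Going from electronic energy to enthalpy at B3LYP-D3(BJ)/def2-SVP in the gas phase moves the barrier, counted from the separated molecules, by 0.7 kcal/mol: the two values count as about the same.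

The quantity of activation that enters a rate constant is the difference between the saddle point and the starting molecules in the same standard state. What does this kind of energy do to the number? The calculation arrives at a 36.8 kcal/mol barrier above the separated molecules, in free energy (harmonic, 1 atm) at ωB97M-V/def2-TZVP//B3LYP-D3(BJ)/def2-SVP in the gas phase. Going from electronic energy to free energy (harmonic, 1 atm) at B3LYP-D3(BJ)/def2-SVP in the gas phase raises the barrier, counted from the separated molecules, by 14.2 kcal/mol.

Do the low modes deserve distrust? A second treatment of them brings a 36.9 kcal/mol barrier above the separated molecules, in free energy (low modes after Grimme, 1 atm) at ωB97M-V/def2-TZVP//B3LYP-D3(BJ)/def2-SVP in the gas phase.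

And what of the standard state? The other standard state brings a 34.9 kcal/mol barrier above the separated molecules, in free energy (harmonic, 1 M) at ωB97M-V/def2-TZVP//B3LYP-D3(BJ)/def2-SVP in the gas phase. With the second treatment of the low modes, that state brings a 35.0 kcal/mol barrier above the separated molecules, in free energy (low modes after Grimme, 1 M) at ωB97M-V/def2-TZVP//B3LYP-D3(BJ)/def2-SVP in the gas phase.

Where does the step lead? The path ends with a reaction energy of 4.4 kcal/mol between the minima at the two ends of the path, in electronic energy at ωB97M-V/def2-TZVP//B3LYP-D3(BJ)/def2-SVP in the gas phase. The calculation also holds a reaction energy of 13.4 kcal/mol between the minima at the two ends of the path, in electronic energy at B3LYP-D3(BJ)/def2-SVP in the gas phase.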